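How much energy does the step `C1C[N:8](Cc2ccccc2)C(N1Cc1ccccc1)C.C[CH2:4][Br:5]>>C[C@@H]1N(Cc2ccccc2)CC[N@+:8]1(Cc1ccccc1)[CH2:4]C.[Br-:5]` demand? The change drawn is an SN2 attack on an alkyl halide by a tertiary amine. The substrate is a five-membered ring holding two nitrogen atoms, and each nitrogen carries a benzyl group. A carbon bearing a methyl group lies between the two nitrogens. N8 is one of them, and its three neighbours are the benzylic methylene carbon, a ring methylene carbon and the ring carbon bearing the methyl group. In bromoethane, C4 carries Br5, a methyl group and two hydrogens. One bond forms, N8-C4, and one breaks, C4-Br5. In the products N8 bears four carbon substituents and a formal positive charge, and Br5 is a bromide ion. What, then, are the lengths of these two bonds at the saddle point? How far has each changed there? How are the three reacting atoms arranged, and which partner gives up electrons?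

In the reactants, bromoethane has C4-Br5 at 1.96 Å at the reactant end. The two reacting bonds come to 2.01 Å for N8-C4 and 2.52 Å for C4-Br5 at the saddle point. The optimised structures also have N8-C4 at 1.50 Å at the path's product end. As to how far each bond has changed, charges and Wiberg bond orders stem from GFN2-xTB. The computed values are an N8-C4 bond order of 0.34 at the saddle point and a C4-Br5 bond order of 0.53. The three reacting atoms make an angle N8-C4-Br5 of 162° at the transition state. Which partner supplies the electrons? The substrate has given up charge at the transition state, and the bromoethane has taken up charge at the saddle point.

That leaves the question of energy. For this, gas-phase electronic energy is meant, counted from the separated molecules, unless said otherwise. OrbMol v2 (a neural network potential) provided the coordinates and energies. The calculation gives the step a barrier of 24.7 kcal/mol. The path started from a single starting conformer. The potential approximates ωB97M-V with def2-TZVPD.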